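On the left of the drawing, a phenylsulfonyl group sits on one end of an azide, while a methyl group and a nitro group sit on the two carbons of an alkene: `O=S(=O)(c1ccccc1)[N:6]=[N+:8]=[N-:2].C/[CH:9]=[CH:5]\[N+](=O)[O-]>>C[C@H:9]1[N:2]=[N:8][N:6](S(=O)(=O)c2ccccc2)[C@H:5]1[N+](=O)[O-]`. As drawn, from left to right, this step is a 1,3-dipolar cycloaddition of an azide to an alkene.

The azide is `O=S(=O)(c1ccccc1)[N:6]=[N+:8]=[N-:2]`. Its sulfur is bonded to N6, N6 is double-bonded to N8, and N8 is double-bonded to the terminal N2. N8 carries a formal plus charge and N2 a formal minus charge. The alkene is a nitropropene, `C/[CH:9]=[CH:5]\[N+](=O)[O-]`. C9 bears the methyl group and one hydrogen, C5 bears the nitro group and one hydrogen, and the drawing places methyl and nitro on the same side of the C5-C9 double bond.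

The product is `C[C@H:9]1[N:2]=[N:8][N:6](S(=O)(=O)c2ccccc2)[C@H:5]1[N+](=O)[O-]`, with a ring of five atoms: three nitrogens in a row and two carbons. Two new bonds make that ring. N6-C5 forms, joining the sulfonyl-bearing nitrogen to the nitro-bearing carbon. N2-C9 forms, joining the terminal nitrogen to the methyl-bearing carbon. C5-C9 drops to a single bond, and N6-N8 drops to a single bond. No bond between two atoms is lost outright. The formal charges on N8 and N2 are gone from the product. N6 has three neighbours there: sulfur, N8 and C5. N2 has two, N8 by a double bond and C9 by a single bond. C5 and C9 are both drawn with a defined configuration.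

By reaction energy is meant the difference between the separate, relaxed molecules of the two sides; one set of geometries, optimised at B3LYP-D3(BJ)/def2-SVP, serves both levels; electronic energies in the gas phase are used throughout. This step's reaction energy is -28.2 kcal/mol at M06-2X/def2-TZVP and -32.1 kcal/mol at ωB97M-V/def2-TZVP; the shift is -3.9 kcal/mol. Within the class, over 636 counted steps, the median shift is -3.4 kcal/mol, with eight of ten between -4.0 kcal/mol and -2.8 kcal/mol; among those counted, this step lies inside that span. As to a further step of the class, its reaction energy at M06-2X/def2-TZVP less 3.4 kcal/mol stands for the one at ωB97M-V/def2-TZVP, allowing 0.6 kcal/mol (how far the span above reaches from its median); such a margin covers the move from one level to the other and says nothing of the error left at the second. For this step the rule yields -28.2 kcal/mol less 3.4 kcal/mol, that is -31.6 kcal/mol; the value computed at ωB97M-V/def2-TZVP is -32.1 kcal/mol; 0.5 kcal/mol apart, inside the margin.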